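Start with what sits on the reacting atoms. The reactant `C/[N:4]=[N:3]/[N:6](C)[CH2:7]O` is a chain of three nitrogens. N4 carries a methyl group and is drawn with a double bond to N3. N3 is joined by a single bond to N6. N6 carries a methyl group of its own and the methylene carbon C7, and C7 bears a hydroxyl group. In the product `C/[N:4]=[N+:3](/[N-:6]C)[CH2:7]O` the hydroxymethyl group has moved one atom along the chain. C7-N3 forms and C7-N6 breaks. As drawn, N3 now has three neighbours and a formal positive charge, and N6 keeps only its methyl group and N3 and has a formal negative charge. The whole step is `C/[N:4]=[N:3]/[N:6](C)[CH2:7]O>>C/[N:4]=[N+:3](/[N-:6]C)[CH2:7]O`.

What would one expect from these drawings alone? The forecaster reasoned that the charge-separated product should lie well above the neutral reactant. It reasoned that such a climb should place the transition state late, close to the product in shape. The forecaster pictured C7 passing through a bridged position between N3 and N6. It argued that the migrating carbon has no empty orbital to take up the lone pair of N3, so that the old bond would have to stretch before the new one could form. The breaking bond was therefore expected to change first. The forecaster thought that the hydroxyl oxygen could give only slight help to C7 on the way. From the costly product and the bridged passage it expected a high barrier. It expected a single stage with one transition state and no resting point in between.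

Now the path itself, from the reactant end. For the energies, the level is B3LYP-D3(BJ)/def2-SVP in the gas phase and the energies are given in electronic energy, unless something else is named; a barrier is counted from the minimum at the reactant end of the path. For the bonds, the charges are IAO charges and the bond orders are of Wiberg's kind, in the IAO basis. The thing to look at near the start is where C7 stands relative to its two nitrogens: 1% into the stretch of the path in which the bonds change, the electronic energy at B3LYP-D3(BJ)/def2-SVP in the gas phase stands at 25.3 kcal/mol above the minimum at the reactant end of the path; C7-N3 is 2.19 Å long (bond order 0.02), C7-N6 is 1.55 Å long (0.90).

The next question is how the two bonds to C7 share the work. Concerning the sequence, the blind forecast that C7-N6 would change before C7-N3 along the path holds: along the path C7-N6 changes before C7-N3. In detail, C7-N6 is half changed at 44% of the stretch of the path in which the bonds change, and C7-N3 is half changed at 65% of that stretch. The blind forecast that the path would run in one stage holds: along the path the bonds change in one stage.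

Where does the top of the hill lie? In the calculation, the transition state comes at 58% of the stretch of the path in which the bonds change, and there at the transition state, C7-N6 is further along than C7-N3. On its position, the blind forecast that the transition state would be late does not hold: judged by how far the bond changes have come, the transition state is central.

Beyond the top, look again at C7 and at what remains of its old partner: 76% into the stretch of the path in which the bonds change, the electronic energy at B3LYP-D3(BJ)/def2-SVP in the gas phase stands at 59.3 kcal/mol above the minimum at the reactant end of the path; C7-N3 is 1.81 Å long (bond order 0.63), C7-N6 is 2.22 Å long (0.07).

How high is the hill? The path's own top corresponds to a 69.5 kcal/mol barrier in electronic energy above the minimum at the reactant end of the path at B3LYP-D3(BJ)/def2-SVP in the gas phase. A second energy on the same geometries gives a 73.1 kcal/mol barrier in electronic energy above the minimum at the reactant end of the path at ωB97M-V/def2-TZVP//B3LYP-D3(BJ)/def2-SVP in the gas phase. As to the height, the blind forecast of 45.0 kcal/mol for the barrier in electronic energy above the minimum at the reactant end of the path at B3LYP-D3(BJ)/def2-SVP in the gas phase lies 24.5 kcal/mol under the calculated value.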